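`[H]/[O+]=[C:4](\N)[CH2-:8].C[N-:7][NH+:3]=[CH2:2]`

Two bonds have to be made here and one has to be broken. C8-N7 forms, C4-H3 forms, and N3-H3 breaks. The two partners are `[H]/[O+]=[C:4](\N)[CH2-:8]` and `C[N-:7][NH+:3]=[CH2:2]`, and what comes out is `C[N:7]([CH2:8][CH:4](N)O)[N:3]=[CH2:2]`.

Reading the drawings is simple enough. In one partner C8 is a methylene end drawn with a negative charge, and it sits next to C4, which carries an amino group and a protonated oxygen. In the other partner N7 bears a methyl group and a formal negative charge, and its neighbour N3 is drawn positive, holds H3, and is doubly bonded to the methylene carbon C2. In the product N7 is attached to C8, H3 has moved from nitrogen to carbon, and all the formal charges are gone. The atoms that take part are C8, N7, N3, H3 and C4, so the transition state is a ring of five atoms.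

That leaves the questions a drawing cannot answer. Where along the path does the transition state lie? Does H3 let go of N3 while it is taken up by C4, or is there a gap between the two events? How high is the climb?

Two conventions are needed to follow the path. On the energies, barriers are counted from the complex of the two partners; unless something else is named they are given in electronic energy, in the gas phase, at B3LYP-D3(BJ)/def2-SVP. On the bonds, by bond order is meant the Wiberg bond order in the IAO basis.

The place to look on the reactant side of the path is H3 and its two possible owners, with the gap between C8 and N7 alongside. The calculation finds that 24% into the stretch of the path in which the bonds change, the electronic energy at B3LYP-D3(BJ)/def2-SVP in the gas phase stands at 34.4 kcal/mol above the complex of the two partners; C8-N7 is 2.11 Å long (bond order 0.24), C4-H3 is 1.71 Å long (0.15), N3-H3 is 1.08 Å long (0.70).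

Next comes the top of the hill itself. According to the calculation, the transition state comes at 32% of the stretch of the path in which the bonds change. What does the five-membered ring look like there? The calculation gives this geometry at the top: 32% into the stretch of the path in which the bonds change, the electronic energy at B3LYP-D3(BJ)/def2-SVP in the gas phase stands at 37.7 kcal/mol above the complex of the two partners; C8-N7 is 2.06 Å long (bond order 0.40), C4-H3 is 1.43 Å long (0.38), N3-H3 is 1.28 Å long (0.47). As for the bookkeeping on the three bonds, C8-N7, C4-H3 and N3-H3 are about equally far along at the transition state.

The next thing to check is the handover of the hydrogen. For the bond that breaks, the calculation has it that N3-H3 is half changed at 34% of the stretch of the path in which the bonds change, and for the bond that takes H3 up, C4-H3 is half changed at 34% of that stretch. On the order of these two events, along the path N3-H3 and C4-H3 change together.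

On the product side the same three distances are worth reading again, now with H3 at its new home on C4. There the calculation shows that 76% into the stretch of the path in which the bonds change, the electronic energy at B3LYP-D3(BJ)/def2-SVP in the gas phase stands at 6.6 kcal/mol above the complex of the two partners; C8-N7 is 1.61 Å long (bond order 0.91), C4-H3 is 1.09 Å long (0.84), N3-H3 is 1.73 Å long (0.08).

What remains is the height of the climb. At the level of the geometry the calculation gives a 37.7 kcal/mol barrier in electronic energy above the complex of the two partners at B3LYP-D3(BJ)/def2-SVP in the gas phase. With the energy taken again on the same geometry it gives a 42.6 kcal/mol barrier in electronic energy above the complex of the two partners at ωB97M-V/def2-TZVP//B3LYP-D3(BJ)/def2-SVP in the gas phase.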